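`O=C[C:7](COC/[CH:2]=[CH:5]/[CH:4]=[CH2:3])=[CH2:6]`

Notes to self on this step. Start with the drawing. C7 carries an aldehyde group and a methylene of the tether, and it is double-bonded to the methylene end C6. C2 sits at the far end of that tether, with a methylene, an oxygen and a methylene between it and C7. C2 also belongs to a chain of four carbons, C2, C5, C4 and C3, with C5-C2 and C3-C4 drawn double.

The step as drawn: `O=C[C:7](COC/[CH:2]=[CH:5]/[CH:4]=[CH2:3])=[CH2:6]>>O=C[C@:7]12COC[C@@H:2]1[CH:5]=[CH:4][CH2:3][CH2:6]2`.

The step drawn here, read from left to right, is an intramolecular Diels-Alder reaction.

Two bonds form, C3-C6 and C2-C7. C6-C7, C5-C2 and C3-C4 each drop to a single bond, and C4-C5 rises to a double bond. The product has two fused rings: a five-membered one holding the oxygen and a six-membered carbocycle with one double bond. The saddle point in these notes has a trans ring fusion, and the carbonyl group is s-cis.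

The forecaster reasoned that the aldehyde would lower the empty orbital of the C6-C7 double bond. It also reasoned that the tether would hold the two partners near each other. Both effects should lower the barrier against a comparable intermolecular case. Against that, the forecaster expected closure of C2-C7 to be somewhat hindered at the doubly substituted C7. It also expected the short tether to force a tight fold. For the reaction energy, the forecaster reasoned that two pi bonds becoming two sigma bonds should release energy. It expected the fused rings and the lost conjugation of the aldehyde to give some of that back.

Now the climb itself. Unless something else is named, barriers are counted from the reactant at its lowest located minimum and given in electronic energy, in the gas phase, at ωB97M-V/def2-TZVP//B3LYP-D3(BJ)/def2-SVP. The bare electronic climb comes to a 24.9 kcal/mol barrier at ωB97M-V/def2-TZVP//B3LYP-D3(BJ)/def2-SVP in the gas phase, in electronic energy, above the reactant at its lowest located minimum. The blind forecast of 23.0 kcal/mol for the barrier in electronic energy above the reactant at its lowest located minimum at ωB97M-V/def2-TZVP//B3LYP-D3(BJ)/def2-SVP in the gas phase proved 1.9 kcal/mol too low, which counts as a hit.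

Next, the other kinds of energy for the same saddle point. The first stop is a 25.9 kcal/mol barrier at ωB97M-V/def2-TZVP//B3LYP-D3(BJ)/def2-SVP in the gas phase, in electronic energy with zero-point energy, above the reactant at its lowest located minimum. Next comes a 24.5 kcal/mol barrier at ωB97M-V/def2-TZVP//B3LYP-D3(BJ)/def2-SVP in the gas phase, in enthalpy, above the reactant at its lowest located minimum.

The free energy of activation is the free-energy difference between the saddle point and the reactant, the quantity that enters a rate constant. The harmonic treatment gives a 29.2 kcal/mol barrier at ωB97M-V/def2-TZVP//B3LYP-D3(BJ)/def2-SVP in the gas phase, in free energy (harmonic, 1 atm), above the reactant at its lowest located minimum. The treatment of the low modes gives a 28.0 kcal/mol barrier at ωB97M-V/def2-TZVP//B3LYP-D3(BJ)/def2-SVP in the gas phase, in free energy (low modes after Grimme, 1 atm), above the reactant at its lowest located minimum. The other standard state brings a 29.2 kcal/mol barrier at ωB97M-V/def2-TZVP//B3LYP-D3(BJ)/def2-SVP in the gas phase, in free energy (harmonic, 1 M), above the reactant at its lowest located minimum and a 28.0 kcal/mol barrier at ωB97M-V/def2-TZVP//B3LYP-D3(BJ)/def2-SVP in the gas phase, in free energy (low modes after Grimme, 1 M), above the reactant at its lowest located minimum.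

All of these count from the reactant at its lowest located minimum. The minimum at the reactant end of the path is a starting point of its own, and from there the calculation has an 18.5 kcal/mol barrier at ωB97M-V/def2-TZVP//B3LYP-D3(BJ)/def2-SVP in the gas phase, in electronic energy, above the minimum at the reactant end of the path.

Last, where the step leads. The path ends with a -37.6 kcal/mol reaction energy at ωB97M-V/def2-TZVP//B3LYP-D3(BJ)/def2-SVP in the gas phase, in electronic energy, between the minima at the two ends of the path. The geometry method has a -32.5 kcal/mol reaction energy at B3LYP-D3(BJ)/def2-SVP in the gas phase, in electronic energy, between the minima at the two ends of the path. The other count has a -31.2 kcal/mol reaction energy at ωB97M-V/def2-TZVP//B3LYP-D3(BJ)/def2-SVP in the gas phase, in electronic energy, between the reactant and the product, each at its lowest located minimum. The blind forecast of -37.0 kcal/mol for the reaction energy in electronic energy between the reactant and the product, each at its lowest located minimum at ωB97M-V/def2-TZVP//B3LYP-D3(BJ)/def2-SVP in the gas phase proved 5.8 kcal/mol too low.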